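Start with the drawing. The starting material, `N#C[C@@H]1C(=O)C=C1Oc1ccccc1`, is a four-membered ring with a ketone and one ring double bond. With the labels written in, `N#C[C@@H:5]1[C:3](=O)[CH:9]=[C:2]1Oc1ccccc1`, the groups are easy to place. C3 carries the ketone oxygen. C2 carries the phenoxy group and is joined by the ring double bond to C9, which holds one hydrogen and links back to C3. C5 closes the ring between C3 and C2, and it carries the cyano group and one hydrogen. The two paths are drawn from the mirror forms at C5, but either enantiomer can take either path.

Now the changes that the drawings demand. C3-C5 breaks and the ring opens. C3-C9 rises to a double bond, and C3 ends as a ketene carbon. C9-C2 drops to a single bond, while C2-C5 rises to a double bond. Both paths make these same changes, and they part over the shape of the new alkene. The E-alkene path leads to `N#C/[CH:5]=[C:2](\[CH:9]=[C:3]=O)Oc1ccccc1`, with the cyano group on the same side of C2-C5 as C9. The Z-alkene path leads to `N#C/[CH:5]=[C:2](/[CH:9]=[C:3]=O)Oc1ccccc1`, with the cyano group on the same side of C2-C5 as the phenoxy group.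

The forecaster reasoned that the cyano group would turn inward on the way to the E-alkene and outward on the way to the Z-alkene. It reasoned that the electron pair of the breaking bond could donate into an acceptor turning inward. The forecaster thought that a slim, rod-like group would pay little for that inward turn. It argued that the phenoxy oxygen on C2 would push the breaking pair up in energy and strengthen that donation. The outward course was expected to bring the cyano group up against the phenoxy group. The forecaster expected that the E-alkene path would have the lower barrier. It judged that cyano would be only a moderate acceptor, and it guessed a figure for the gap between the two barriers.

Now the energies. Energies are given in electronic energy at ωB97M-V/def2-TZVP//B3LYP-D3(BJ)/def2-SVP in the gas phase, unless something else is named, and a barrier is counted from the minimum at the reactant end of the path. The blind forecast that the E-alkene path would have the lower barrier does not hold: the barrier in electronic energy above the minimum at the reactant end of the path at ωB97M-V/def2-TZVP//B3LYP-D3(BJ)/def2-SVP in the gas phase on the Z-alkene path, 18.6 kcal/mol, is lower than that on the E-alkene path, 21.0 kcal/mol. On the size of the gap, the blind forecast of 2.0 kcal/mol for the gap by which the E-alkene path would lie below the other, both barriers taken in electronic energy above the minimum at the reactant end of the path at ωB97M-V/def2-TZVP//B3LYP-D3(BJ)/def2-SVP in the gas phase, came out 4.4 kcal/mol too large. The Z-alkene path is favoured over the E-alkene path, of the paths computed, and the barrier in electronic energy above the minimum at the reactant end of the path at ωB97M-V/def2-TZVP//B3LYP-D3(BJ)/def2-SVP in the gas phase of the Z-alkene path lies 2.4 kcal/mol below that of the E-alkene path.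

What do the two transition states look like, given one and the same set of bond changes? A word on the terms comes in here: bond orders are Wiberg bond orders in the IAO basis and charges are IAO charges, at B3LYP-D3(BJ)/def2-SVP. For the bond that breaks and the ketone carbon, the two paths are about the same in the share of its change in bond order that C3-C5 has made and the charge on C3, all at the transition state. The place to look next is the carbon with the cyano group on it. At C5, the charge on C5 at the E-alkene transition state, -0.32 e, is more positive than that at the Z-alkene transition state, -0.35 e.

What about the far end of each path? Each path finishes at its own open-chain alkene, with the ketene unit on C9 and the phenoxy group on C2. For these two end points, the reaction energy in electronic energy between the minima at the two ends of the path at ωB97M-V/def2-TZVP//B3LYP-D3(BJ)/def2-SVP in the gas phase on the E-alkene path, -2.5 kcal/mol, is lower than that on the Z-alkene path, -1.4 kcal/mol.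

One further comparison uses the method that produced the geometries. It gives an 18.1 kcal/mol barrier in electronic energy above the minimum at the reactant end of the path at B3LYP-D3(BJ)/def2-SVP in the gas phase on the E-alkene path. Beside that stands a 14.5 kcal/mol barrier in electronic energy above the minimum at the reactant end of the path at B3LYP-D3(BJ)/def2-SVP in the gas phase on the Z-alkene path.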